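The diene `[CH2:7]=[CH:3]/[CH:5]=[CH:4]/COC` carries a methoxymethyl group on its terminal carbon C4, while its other terminus, C7, is an unsubstituted methylene end. In the alkene `N#C/[CH:8]=[CH:1]/Cl` the cyano group sits on C8 and the chlorine on C1, on opposite sides of the double bond as drawn. In the product `COC[C@@H:4]1[CH:5]=[CH:3][CH2:7][C@@H:8](C#N)[C@@H:1]1Cl` C7-C8 and C4-C1 are new bonds. C3-C5 rises to a double bond. C7-C3, C5-C4 and C8-C1 each drop to a single bond. The reacting atoms form a ring of six atoms at the transition state, and the path treated is the exo one.

The forecaster reasoned that the cyano group is a strong acceptor and should bring the barrier down relative to a plain alkene. It thought that the chlorine would help to a weaker degree. The methoxymethyl group was thought to be only a weak donor, so the forecaster expected no great help from the side of the diene. For the reaction energy the forecaster argued that two pi bonds would be exchanged for two sigma bonds in an unstressed ring, and that the substituents on saturated carbons should cost next to nothing.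

Before any energy is quoted the convention has to be fixed: the level is ωB97M-V/def2-TZVP//B3LYP-D3(BJ)/def2-SVP in the gas phase and the energies are given in electronic energy, unless something else is named; a barrier is counted from the separated molecules. For this saddle point the calculation gives a barrier in electronic energy above the separated molecules at ωB97M-V/def2-TZVP//B3LYP-D3(BJ)/def2-SVP in the gas phase that comes to 18.5 kcal/mol. On the height of the climb, the blind forecast of 21.0 kcal/mol for the barrier in electronic energy above the separated molecules at ωB97M-V/def2-TZVP//B3LYP-D3(BJ)/def2-SVP in the gas phase was 2.5 kcal/mol too high. The energy balance of the whole step appears as a reaction energy in electronic energy between the separate, relaxed molecules of the two sides at ωB97M-V/def2-TZVP//B3LYP-D3(BJ)/def2-SVP in the gas phase that comes to -48.6 kcal/mol. The blind forecast of -37.0 kcal/mol for the reaction energy in electronic energy between the separate, relaxed molecules of the two sides at ωB97M-V/def2-TZVP//B3LYP-D3(BJ)/def2-SVP in the gas phase was 11.6 kcal/mol too high.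

The same saddle point can also be referred to another starting point. Counting from there yields a barrier in electronic energy above the complex of the two partners at ωB97M-V/def2-TZVP//B3LYP-D3(BJ)/def2-SVP in the gas phase that comes to 22.9 kcal/mol. At the geometry's own level, counted from the complex of the two partners the barrier in electronic energy at B3LYP-D3(BJ)/def2-SVP in the gas phase is 7.1 kcal/mol higher than counted from the separated molecules. One caution: in a basis of this size each partner borrows the other's basis functions once the two are close, which lowers the complex and the transition state by a few kcal/mol against the separated molecules (basis-set superposition).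

What remains is the choice of functional and basis on fixed geometries: on the geometries optimised at B3LYP-D3(BJ)/def2-SVP, the saddle point's and those of the minima on both sides, the barrier in electronic energy above the separated molecules in the gas phase comes to 11.8 kcal/mol at B3LYP-D3(BJ)/def2-SVP, 11.2 kcal/mol at B3LYP-D3(BJ)/6-31G(d), 15.0 kcal/mol at M06-2X/6-311+G(d,p), 10.1 kcal/mol at PBE0-D3(BJ)/def2-SVP and 18.5 kcal/mol at ωB97M-V/def2-TZVP. Expressed as shifts, set against B3LYP-D3(BJ)/def2-SVP, M06-2X/6-311+G(d,p)//B3LYP-D3(BJ)/def2-SVP raises the barrier, counted from the separated molecules, by 3.2 kcal/mol, both in electronic energy in the gas phase. Further, set against B3LYP-D3(BJ)/def2-SVP, PBE0-D3(BJ)/def2-SVP//B3LYP-D3(BJ)/def2-SVP lowers the barrier, counted from the separated molecules, by 1.8 kcal/mol, both in electronic energy in the gas phase. The change of basis alone is a separate matter: set against B3LYP-D3(BJ)/def2-SVP, B3LYP-D3(BJ)/6-31G(d)//B3LYP-D3(BJ)/def2-SVP moves the barrier, counted from the separated molecules, by 0.6 kcal/mol, which counts as about the same, both in electronic energy in the gas phase. Continuum media come at the end of the survey. For the polar medium, going from the gas phase to the SMD (solvation model based on density) continuum model of acetonitrile at B3LYP-D3(BJ)/def2-SVP, in electronic energy, moves the barrier, counted from the separated molecules, by 0.7 kcal/mol, which counts as about the same. For the other medium, going from the gas phase to the SMD (solvation model based on density) continuum model of toluene at B3LYP-D3(BJ)/def2-SVP, in electronic energy, moves the barrier, counted from the separated molecules, by 0.9 kcal/mol, which counts as about the same.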